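Start with the groups that sit on and next to the reacting atoms in `O=C1CC[N+:8](=[CH2:9])[N-:6]1.Fc1cc(F)cc(C[C:7]#[CH:1])c1>>O=C1CC[N:8]2[CH2:9][C:7](Cc3cc(F)cc(F)c3)=[CH:1][N:6]12`. The step drawn here, read from left to right, is a 1,3-dipolar cycloaddition of an azomethine imine to an alkyne. The left-hand molecule is a five-membered ring of N6, N8, two methylene carbons and a carbonyl carbon. N6 carries the formal negative charge and is bonded to N8 and to the carbonyl carbon, which puts the carbonyl group right beside this reacting atom. N8 carries the formal positive charge, is bonded to one of the ring methylenes and holds C9, a methylene end outside the ring, by the double bond C9-N8. The other molecule is a terminal alkyne. C1 bears a hydrogen on its end of the triple bond C7-C1. C7 bears a methylene, and that methylene carries a phenyl ring with two fluorine atoms, each meta to the point of attachment. Two bonds form: C9-C7 joins the methylene end to the substituted alkyne carbon, and N6-C1 joins the negatively charged nitrogen to the alkyne carbon with the hydrogen. C9-N8 drops to a single bond, and C7-C1, triple in the alkyne, is a double bond in the product. What is new in the product is a second five-membered ring, of N6, N8, C9, C7 and C1, which shares both nitrogens with the old ring. Both nitrogens now carry no formal charge, C9 is a ring methylene, C7 holds the side chain on the double bond, and C1 holds its hydrogen and N6. Barriers from the separated molecules, in electronic energy, in the gas phase, on geometries optimised at B3LYP-D3(BJ)/def2-SVP. From M06-2X/def2-TZVP to ωB97M-V/def2-TZVP this step's barrier goes from 11.1 kcal/mol to 9.4 kcal/mol: by -1.7 kcal/mol. In its class the 392 steps computed alike have a median move of -1.1 kcal/mol; eight of ten of those steps lie between -1.6 kcal/mol and -0.5 kcal/mol: this step lies under the lower end of that span. For a next step of this class computed alike, add the class's median to its barrier at M06-2X/def2-TZVP and allow 0.6 kcal/mol either way for the barrier at ωB97M-V/def2-TZVP: no fewer than eight of ten counted steps lay within the allowance. Before anything is added, this step's two barriers stand 1.7 kcal/mol apart; the sum with the median, 10.0 kcal/mol, is 0.6 kcal/mol off, within the allowance; the allowance is the greater distance from the median to an end of the span, so a step past the end nearer the median may still lie within it. This step belongs to the 392 steps counted.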